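Question: for the hydrogen shift `C#CC(=O)[C@@H]1[NH:3][CH2:2]1>>C#CC(=O)[C@@H]1[NH2+:3][CH-:2]1`, how high is the barrier, and by how much does the number move when the level of theory changes?

Answer. At the saddle point the reacting atoms C2, N3 and H2 form a ring of three atoms. The reactant `C#CC(=O)[C@@H]1[NH:3][CH2:2]1` is an aziridine. Its ring nitrogen N3 carries one hydrogen, its ring carbon C2 carries H2, and the other ring carbon bears the carbonyl group with the terminal alkyne behind it. C2 and N3 are direct neighbours in the ring, so H2 has only to pass from one atom to the next. Two bonds change in this one step: C2-H2 breaks and N3-H2 forms. The product `C#CC(=O)[C@@H]1[NH2+:3][CH-:2]1` is drawn with a formal positive charge on N3, which now holds two hydrogens, and a formal negative charge on C2. The ketone and the alkyne are drawn the same on both sides of the arrow.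

What does it cost to reach that three-atom ring, and what does the product cost against the reactant? A convention comes before any energy: barriers are counted from the minimum at the reactant end of the path; unless something else is named they are given in electronic energy, in the gas phase, at B3LYP-D3(BJ)/def2-SVP. The saddle point and the minima on both sides of it were optimised at this level, and every other level named below is a single point on those geometries. The calculation gives a 69.6 kcal/mol barrier in electronic energy above the minimum at the reactant end of the path at B3LYP-D3(BJ)/def2-SVP in the gas phase. For the step from end to end it gives a reaction energy in electronic energy between the minima at the two ends of the path at B3LYP-D3(BJ)/def2-SVP in the gas phase that comes to 51.5 kcal/mol.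

How does the barrier respond when the dispersion correction is left out and the basis set is kept? The calculation then gives a 70.0 kcal/mol barrier in electronic energy above the minimum at the reactant end of the path at B3LYP/def2-SVP//B3LYP-D3(BJ)/def2-SVP in the gas phase. Set against the geometry's own level, in electronic energy in the gas phase, the change from B3LYP-D3(BJ)/def2-SVP to B3LYP/def2-SVP//B3LYP-D3(BJ)/def2-SVP moves the barrier, counted from the minimum at the reactant end of the path, by 0.4 kcal/mol, which counts as about the same.

What comes out at the next level, which has another name in both of its parts? There the calculation gives a 70.9 kcal/mol barrier in electronic energy above the minimum at the reactant end of the path at M06-2X/def2-TZVP//B3LYP-D3(BJ)/def2-SVP in the gas phase, and in electronic energy in the gas phase, the change from B3LYP-D3(BJ)/def2-SVP to M06-2X/def2-TZVP//B3LYP-D3(BJ)/def2-SVP raises the barrier, counted from the minimum at the reactant end of the path, by 1.2 kcal/mol. The reaction energy is given as a reaction energy in electronic energy between the minima at the two ends of the path at M06-2X/def2-TZVP//B3LYP-D3(BJ)/def2-SVP in the gas phase that comes to 51.4 kcal/mol.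

One level is left, with the same basis set as the one just used. The calculation gives a 68.7 kcal/mol barrier in electronic energy above the minimum at the reactant end of the path at ωB97M-V/def2-TZVP//B3LYP-D3(BJ)/def2-SVP in the gas phase. For the two ends of the path it gives a reaction energy in electronic energy between the minima at the two ends of the path at ωB97M-V/def2-TZVP//B3LYP-D3(BJ)/def2-SVP in the gas phase that comes to 50.6 kcal/mol. As for the barrier, in electronic energy in the gas phase, the change from B3LYP-D3(BJ)/def2-SVP to ωB97M-V/def2-TZVP//B3LYP-D3(BJ)/def2-SVP moves the barrier, counted from the minimum at the reactant end of the path, by 1.0 kcal/mol, which counts as about the same.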